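Which bonds have to be made and broken between the labelled atoms of this reaction: `[CH:7]#[N+:9][CH2-:5].O=C(c1ccco1)[CH:8]=[CH2:2]>>O=C(c1ccco1)[C@H:8]1[CH2:5][N:9]=[CH:7][CH2:2]1`? The step drawn here, read from left to right, is a 1,3-dipolar cycloaddition of a nitrile ylide to an alkene.

Start with what you have to make: two bonds form, C7-C2 and C5-C8. And what do you have to break? Nothing outright: C2-C8 drops to a single bond, and that is the one change of order at the alkene.

Now the partners. What is `[CH:7]#[N+:9][CH2-:5]`? You have a chain of three heavy atoms, C7, N9 and C5. C7 carries one hydrogen and a triple bond to N9; N9 bears the formal positive charge and a single bond to C5; C5 is a methylene carbon with the formal negative charge. So both ends of the chain are carbon, and those two ends are the atoms that take up the new bonds.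

And `[CH2:2]=[CH:8]C(=O)c1ccco1`? You are looking at a ketone. Its carbonyl carbon bears a furan ring on one side, joined through the carbon next to the ring oxygen, and a vinyl group on the other. In that vinyl group C8 is the inner carbon, with one hydrogen and the carbonyl carbon on it, and C2 is the outer methylene end, with two hydrogens. The furan ring and the carbonyl group keep all their drawn bonds.

What is new in `O=C(c1ccco1)[C@@H:8]1[CH2:2][CH:7]=[N:9][CH2:5]1`? It has a ring of five atoms, C8, C5, N9, C7 and C2, with nitrogen as its one heteroatom and no formal charge left. N9 now has a double bond to C7, which keeps its hydrogen. C5 stands as a methylene between C8 and N9, and C2 as a methylene between C7 and C8. C8 is the stereocentre of the ring, and it bears the furyl ketone group and one hydrogen.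

Gas phase, electronic energies, barriers from the complex of the two partners; the geometries come from B3LYP-D3(BJ)/def2-SVP. A complex of the two molecules lies 4.8 kcal/mol below them at M06-2X/def2-TZVP, and the saddle point 1.9 kcal/mol below them: counted from the separated molecules the barrier would be negative, so the barriers here count from the complex. Between M06-2X/def2-TZVP and ωB97M-V/def2-TZVP this step's barrier moves by +0.1 kcal/mol: from 2.9 kcal/mol to 3.0 kcal/mol. For that change the class's median is 0.0 kcal/mol over 193 steps computed alike; eight of ten lie between -0.3 kcal/mol and +0.5 kcal/mol; this step lies inside that span. The class's median move, 0.0 kcal/mol, is small: what counts on a next step of this class computed alike is the allowance: the barrier at M06-2X/def2-TZVP with the median added came within 0.5 kcal/mol of the barrier at ωB97M-V/def2-TZVP in eight of ten or more of these steps. For this step the sum is 2.9 kcal/mol and the barrier at ωB97M-V/def2-TZVP 3.0 kcal/mol: 0.1 kcal/mol apart, within the allowance; with nothing added the two barriers lie 0.1 kcal/mol apart; this step is one of the 193 steps counted.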